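All there is to go on is the drawing: `CC1(C[C@]([CH:3]=[O:2])(C)[C@@]2(O)[C@@H]1[C@@H](C[C@@H]([C@H]2C(=O)O)C)OC(=O)C)C.[C:11]1(=[CH:5]COCC1)[N:7]1[C@H]([C:8](=O)[OH:4])CCC1>>O=C([C@H]1[C@@]2([C@@H](C(C)(C)C[C@@]2(C)[C@H:3]([OH:2])[C@@H:5]2COCC/[C:11]2=[N+:7]2/CCC[C@H]2[C:8]([O-:4])=O)[C@@H](C[C@@H]1C)OC(C)=O)O)O`. The forecaster thought that the main event should be a new carbon-carbon bond, with the acid of the proline unit handing its proton to the aldehyde oxygen.

The change drawn is an addition of a proline enamine to an aldehyde.

In the reactants, O2 is the aldehyde oxygen on C3 of the substrate, and H4 sits on O4 of the acid group. In the pyranone proline enamine, N7 of the proline ring is joined to C11, and C11 is double-bonded to C5 inside a six-membered ring that holds one ring oxygen. On the product side, C3-C5 is a new bond, O2-H4 forms an alcohol, and H4-O4 breaks to leave a carboxylate with its negative charge. C11-C5 falls to a single bond, C3-O2 becomes single, and N7-C11 turns into a double bond, with the positive charge on N7.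

The forecaster reasoned that charge separation is costly in the gas phase. It expected H4 to have moved a good distance at the transition state, shared between the two oxygens but closer to O4. The H4-O4 bond should be clearly stretched. The forecaster reasoned that the charged product would be poorly favoured in the gas phase, so the transition state should be moderately late and C3-C5 fairly advanced. The forecaster judged the aldehyde to be neopentyl-like. That and the substituted C5 should lift the barrier above that of a simple aldehyde. The forecaster reasoned that strong attraction between acid and carbonyl group and dispersion between the two partners would pay back much of that cost. The nearby hydroxyl group might help as well.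

Both energies and geometries come from OrbMol v2, a neural network potential. The scale is gas-phase electronic energy, from the separate molecules.

The calculation arrives at a barrier that comes to 11.0 kcal/mol. The blind forecast of 7.0 kcal/mol for the barrier was 4.0 kcal/mol too low. The overall step comes with a -1.7 kcal/mol reaction energy between the separate, relaxed molecules of both sides. One initial conformer underlies the barrier.

Now the carbon skeleton. Wiberg bond orders stem from GFN2-xTB. The new bond in the product has C3-C5 of length 1.58 Å in the path's last minimum. The saddle point of the step shows a C3-C5 distance of 1.96 Å at the saddle. The guess of 2.05 Å for C3-C5 ended up 0.09 Å too long.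

The bonds around it tell how the electrons are shared out. The forming bond carries a C3-C5 bond order of 0.47, next to a C11-C5 bond order of 1.30. On the nitrogen side there is an N7-C11 bond order of 1.41. The aldehyde group shows a C3-O2 bond order of 1.41, and the acid group shows an O4-C8 bond order of 1.26. For the hydrogen between the two oxygens, the figures are an O2-H4 bond order of 0.22 and an H4-O4 bond order of 0.61.

That leaves the proton itself. The alcohol in the product has O2-H4 of length 0.99 Å at the end of the path, and the saddle point has an O2-H4 separation of 1.39 Å in the transition state. The acid in the reactant has H4-O4 at 0.98 Å at the path's reactant end. On the donor oxygen, the saddle point has H4-O4 measuring 1.07 Å at the saddle point. The forecast of 1.20 Å for H4-O4 ended up 0.13 Å too long. The potential was fitted to ωB97M-V in def2-TZVPD. To agree with DFT on similar steps, the energy of the saddle point was lowered by three tenths of a kcal/mol. Zero-point energy is left out of the electronic energies, while a hydrogen moves in this step. Not drawn is a hydrogen bond at the start, from a hydroxyl hydrogen of the substrate to a bridging oxygen of the pyranone proline enamine.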